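`C[C:8]1=[C:3](C2CCCC2)[CH2:1]O[CH2:6]1`

Three bonds have to be made or broken, H1-H6, H1-C1 and C6-H6, and all three stand in `C[C:8]1=[C:3](C2CCCC2)[CH2:1]O[CH2:6]1>>C[c:8]1[c:3](C2CCCC2)[cH:1]o[cH:6]1.[H][H]`. The step drawn here, read from left to right, is a loss of dihydrogen from a five-membered ring (a 1,4-elimination across the ring). On the left is one molecule, a dihydrofuran: a five-membered ring made of the oxygen, C1, C3, C8 and C6. C1 and C6 are the two ring methylene carbons, each bonded to the ring oxygen. C1 carries H1 and a second hydrogen, and C6 carries H6 and a second hydrogen. C3 and C8 are joined by the ring's one double bond, with a cyclopentyl group on C3 and a methyl group on C8. On the right are two molecules. One is a furan, with the cyclopentyl group on C3 and the methyl group on C8. The other is dihydrogen, made of H1 and H6. H1 comes off C1, where the H1-C1 bond breaks, and H6 comes off C6, where the C6-H6 bond breaks. H1-H6 is the new bond between those two atoms. C1 and C6 each end with one hydrogen. In the furan ring as drawn, C1-C3 rises to a double bond, C8-C6 rises to a double bond, and C3-C8 drops to a single bond.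

The two levels differ in how the energy is computed, not in the structures: the geometries are those of B3LYP-D3(BJ)/def2-SVP; the energies are electronic, in the gas phase; by reaction energy is meant the difference between the separate, relaxed molecules of the two sides. From B3LYP/def2-SVP to B3LYP-D3(BJ)/def2-SVP this step's reaction energy goes from 12.7 kcal/mol to 14.1 kcal/mol: a shift of +1.4 kcal/mol. For this class (210 counted steps), the shift has a median of +1.7 kcal/mol, eight of ten from +1.4 kcal/mol to +2.1 kcal/mol; this step is among those counted and lies at the lower end of that span. On a further step of the class, the class's rule gives that step's reaction energy at B3LYP-D3(BJ)/def2-SVP as the one at B3LYP/def2-SVP plus 1.7 kcal/mol; 0.4 kcal/mol is the margin, that span's farthest reach from its median; that margin is on the change of level alone. Worked on this step, 12.7 kcal/mol plus 1.7 kcal/mol makes 14.4 kcal/mol, where B3LYP-D3(BJ)/def2-SVP gives 14.1 kcal/mol; the difference, 0.3 kcal/mol, is inside the margin.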